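How far apart do two kinds of calculation put the barrier of this step, and what do I allow for on a next step of its class?

Let us begin with the groups around the reacting atoms, reading them off the structures as drawn: `N#Cc1ccc(/[CH:5]=[CH:6]/[CH2:4][SiH3:8])cc1>>N#Cc1ccc([C@H:5]([CH:6]=[CH2:4])[SiH3:8])cc1`. As drawn, from left to right, this step is a 1,3-silyl shift of an allylsilane.

Take the left side along its chain of three carbons. C5 bears one hydrogen and is bonded directly to the benzene ring. That ring carries a cyano group para to the chain. C5 is double-bonded to C6, which bears one hydrogen and no other group. C6 is single-bonded to C4, a methylene carbon, and C4 holds the silyl group through Si8, a silicon with three hydrogens. The substituents of the reacting chain are therefore the aryl ring on C5 and the silyl group on C4, one at each end, with the carbon-carbon double bond next to each of them.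

Four bonds change in this step, and the reacting atoms are Si8, C4, C6 and C5. Si8-C5 forms. Si8-C4 breaks, so the silicon has changed its carbon, from one end of the chain to the other. C4-C6 rises to a double bond. C6-C5 drops to a single bond. No hydrogen changes its carbon, and the ring and the cyano group are drawn alike on both sides.

What is new in the product is a terminal vinyl group made of C6 and C4, and a stereocentre at C5, drawn as one configuration. C5 now bears a hydrogen, the aryl ring, Si8 and C6.

Gas phase, electronic energies, barriers from the reactant at its lowest located minimum; the geometries come from B3LYP-D3(BJ)/def2-SVP. At B3LYP-D3(BJ)/def2-SVP this step's barrier is 47.0 kcal/mol, at ωB97M-V/def2-TZVP 46.6 kcal/mol: a move by -0.4 kcal/mol. Over 138 steps of the class, computed alike, that change has a median of -1.5 kcal/mol; its middle eight tenths run from -2.7 kcal/mol to 0.0 kcal/mol: this step lies inside that span. The barrier at B3LYP-D3(BJ)/def2-SVP with the class's median added came within 1.5 kcal/mol of the barrier at ωB97M-V/def2-TZVP in eight of ten or more of these steps: allow for as much on a next step of the class. For this step the sum is 45.5 kcal/mol and the barrier at ωB97M-V/def2-TZVP 46.6 kcal/mol: 1.1 kcal/mol apart, within the allowance; with nothing added the two barriers lie 0.4 kcal/mol apart; this step is one of the 138 steps counted.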